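The bonds that form in `C=CC[N:5]=[N+:2]=[N-:7].Clc1cccc([C:4]#[CH:3])c1>>C=CC[n:5]1[n:2][n:7][cH:3][c:4]1-c1cccc(Cl)c1` are N5-C4 and N7-C3, and none is drawn as breaking. The step drawn here, read from left to right, is a 1,3-dipolar cycloaddition of an azide to an alkyne.

What can be read from the drawing alone? N5 carries the allyl group, C4 carries the chlorophenyl ring and C3 carries its hydrogen. N2 stands between N5 and N7 in the chain of three nitrogens. C4-C3 is drawn as a triple bond on the left and as a ring bond on the right. In the product, N5, N2, N7, C3 and C4 make up a five-membered ring.

The drawing gives no energy, so a careful reader has to ask what any such number rests on. Which structures were located, and at what level? The saddle point and the minima on both sides were optimised at B3LYP-D3(BJ)/def2-SVP, and every other level below is a single point on those geometries. At the saddle point, the reacting atoms form a ring of five atoms. Three questions remain open. How high is the barrier? What is the energy of the whole step? How far do these two numbers differ from level to level?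

What follows is electronic energy at B3LYP-D3(BJ)/def2-SVP in the gas phase, with each barrier counted from the separated molecules, wherever nothing else is named. On that footing, the step faces an 11.9 kcal/mol barrier at B3LYP-D3(BJ)/def2-SVP in the gas phase, in electronic energy, above the separated molecules. For the whole step, the calculation finds a -75.4 kcal/mol reaction energy at B3LYP-D3(BJ)/def2-SVP in the gas phase, in electronic energy, between the separate, relaxed molecules of the two sides.

Is that barrier the same number once the basis set is changed and the functional kept? The single point at B3LYP-D3(BJ)/def2-TZVP brings a 16.6 kcal/mol barrier at B3LYP-D3(BJ)/def2-TZVP//B3LYP-D3(BJ)/def2-SVP in the gas phase, in electronic energy, above the separated molecules. Its figure for the whole step is a -66.9 kcal/mol reaction energy at B3LYP-D3(BJ)/def2-TZVP//B3LYP-D3(BJ)/def2-SVP in the gas phase, in electronic energy, between the separate, relaxed molecules of the two sides. Which way does the barrier shift, and by how much? Set against B3LYP-D3(BJ)/def2-SVP, B3LYP-D3(BJ)/def2-TZVP//B3LYP-D3(BJ)/def2-SVP raises the barrier, counted from the separated molecules, by 4.7 kcal/mol; both barriers are in electronic energy in the gas phase.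

What remains to be tested is a level that changes the functional and the basis set at once. The single point at ωB97X-D/6-311+G(d,p) yields an 18.2 kcal/mol barrier at ωB97X-D/6-311+G(d,p)//B3LYP-D3(BJ)/def2-SVP in the gas phase, in electronic energy, above the separated molecules. For the whole step, it yields a -76.4 kcal/mol reaction energy at ωB97X-D/6-311+G(d,p)//B3LYP-D3(BJ)/def2-SVP in the gas phase, in electronic energy, between the separate, relaxed molecules of the two sides. The same question applies to this barrier, measured against the level of the geometries. Set against B3LYP-D3(BJ)/def2-SVP, ωB97X-D/6-311+G(d,p)//B3LYP-D3(BJ)/def2-SVP raises the barrier, counted from the separated molecules, by 6.3 kcal/mol; both barriers are in electronic energy in the gas phase.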